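What could the forecaster see, and what not? It saw the reaction as drawn, `C[O:7][C:8](C)(C)[CH:6](O)[N:4]=O>>C[C:8](C)=[CH:6]O.C[O:7][N:4]=O`, the list of bonds that change, and the method to be used. It saw no length, no bond order and no energy.

The drawing itself is plain enough. In the reactant `C[O:7][C:8](C)(C)[CH:6](O)[N:4]=O` the methoxy oxygen O7 is bonded to C8, which also carries two methyl groups; C8 is bonded to C6, and C6 bears a hydroxyl group and the nitroso nitrogen N4. On the product side stand `C[C:8](C)=[CH:6]O` and `C[O:7][N:4]=O`. Between the two drawings C6-N4 breaks, C8-O7 breaks, O7-N4 forms, and C8-C6 rises to a double bond. The four reacting atoms make a ring of four atoms at the saddle point.

How did the forecast get from there to its guesses? The forecaster reasoned that a four-membered cyclic arrangement offers poor overlap. It argued, mistakenly, that two strong bonds to carbon are given up (the bond to the nitroso group is in fact weak), and it thought that the new oxygen-nitrogen bond pays little back. The forecaster thought the hydroxyl group on C6 and the methyl groups on C8 would help somewhat by supporting positive character on these carbons. Even with that help it expected a high barrier. The forecaster concluded that a step which breaks two bonds at such a cost should have a late transition state. Both breaking bonds should then be considerably stretched there, and the forecaster pictured the carbon-oxygen bond as roughly as extended as the carbon-nitrogen bond.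

What has to be known before any number can be weighed is where the numbers come from.

Bond orders (Wiberg, IAO basis) and IAO charges are ours, at B3LYP-D3(BJ)/def2-SVP on the geometries of the RGD1 data set. The saddle point and the energies are that set's own: electronic energies at B3LYP-D3/TZVP in the gas phase, each side as the set optimised it, each molecule on its own. The set assigned the saddle point to this reaction with a trained classifier, and it reports no path followed from it at a DFT level.

Which distance should be asked for at the outgoing nitrogen? The optimised saddle point has C6-N4 measuring 1.98 Å at the transition state. On that distance, the forecast of 2.10 Å for C6-N4 came out 0.12 Å too long, which counts as a hit.

And the bond from the quaternary carbon to the methoxy oxygen? The same structure shows C8-O7 measuring 2.15 Å. The forecast of 2.00 Å for C8-O7 came out 0.15 Å too short, which counts as a hit. The new contact closes the ring, with O7-N4 measuring 1.91 Å.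

Lengths alone do not say how much bonding is left, so the bond orders are the next thing to ask for. They answer directly: the bond order of C6-N4 at the transition state, 0.47, is larger than that of C8-O7, 0.25. The forming bond comes with an O7-N4 bond order of 0.49 at the transition state, and the carbon-carbon link with a C8-C6 bond order of 1.26.

How far has each bond come, as a share of its whole change? For the two breaking bonds, C8-O7 has made 73% of its change in bond order, and C6-N4 has made 52% of its change in bond order. For the forming one, O7-N4 has made 45% of its change in bond order. At the transition state, C8-O7 is further along than C6-N4. How evenly are the changes spread? The bond orders yield a synchronicity of 0.85 at the transition state. As an overall figure, the three forming and breaking bonds have made 57% of their change in bond order on average at the transition state. Where that places the saddle point: the blind forecast that the transition state would be late does not hold: the transition state is central.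

Now the energies, and the two sides come before the height. What does the reaction cost or give back as a whole? The calculation gives a reaction energy of 17.5 kcal/mol. What does the way back cost? It comes with a 26.4 kcal/mol reverse barrier above the separate products. How high, finally, is the forward climb? The saddle point stands at a barrier of 43.9 kcal/mol above the reactant. Against this height, the blind forecast of 55.0 kcal/mol for the barrier came out 11.1 kcal/mol too high.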